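Student: This four-membered ring can open to a Z-alkene or to an E-alkene, so how high is the barrier on each path, and how far apart are the two?

Tutor: Start with the one structure that both paths share, `C[C:3]1=[C:8](C)[C@H:5](CC#N)[C:9]1=O`. The ring holds four carbon atoms, one of them a carbonyl carbon. Read it atom by atom: C3 and C8 are joined by the ring's double bond and each carries a methyl group, C9 is the carbonyl carbon, and C5 bears a hydrogen and the cyanomethyl group.

Both paths do the same work on these atoms. The bond that breaks is C9-C5. Then C9-C3 rises to a double bond, C8-C5 rises to a double bond, and C3-C8 drops to a single bond. That leaves an open chain with a ketene at one end and an alkene right next to it.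

Here is the fork. The Z-alkene path runs `C[C:3]1=[C:8](C)[C@H:5](CC#N)[C:9]1=O>>C[C:3](/[C:8](C)=[CH:5]\CC#N)=[C:9]=O`, and the E-alkene path runs `C[C:3]1=[C:8](C)[C@H:5](CC#N)[C:9]1=O>>C[C:3](/[C:8](C)=[CH:5]/CC#N)=[C:9]=O`. The bonds are alike on both, and the paths differ in the arrangement at the new double bond. In the Z-alkene, `C[C:3](=[C:9]=O)/[C:8](C)=[CH:5]\CC#N`, the cyanomethyl group on C5 stands on the same side as C3. In the E-alkene, `C[C:3](=[C:9]=O)/[C:8](C)=[CH:5]/CC#N`, that group stands on the opposite side, and the hydrogen on C5 faces C3.

Two questions are open. How far has the breaking of C9-C5 come at each transition state? And how high is each barrier, given that both paths leave from one reactant?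

Take the bond question now, with a word on the measure: the bond orders are of Wiberg's kind, in the IAO basis, at B3LYP-D3(BJ)/def2-SVP. For the bond that breaks, the two paths are about the same in the C9-C5 distance and the share of its change in bond order that C9-C5 has made, all at the transition state.

Now the energies. Unless something else is named, barriers are counted from the reactant at its lowest located minimum and given in electronic energy, in the gas phase, at ωB97M-V/def2-TZVP//B3LYP-D3(BJ)/def2-SVP. Between the two transition states, going from the E-alkene path to the Z-alkene path raises the barrier in electronic energy above the reactant at its lowest located minimum at ωB97M-V/def2-TZVP//B3LYP-D3(BJ)/def2-SVP in the gas phase by 2.8 kcal/mol, from 30.9 kcal/mol to 33.7 kcal/mol. On that gap, the E-alkene path is favoured over the Z-alkene path, of the paths computed.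

What about the far end of each path, the open chain with its ketene and its alkene? Here the reaction energy in electronic energy between the reactant and the product, each at its lowest located minimum at ωB97M-V/def2-TZVP//B3LYP-D3(BJ)/def2-SVP in the gas phase on the E-alkene path, 6.8 kcal/mol, is lower than that on the Z-alkene path, 8.1 kcal/mol.

One more pair of barriers belongs beside these. The barrier in electronic energy above the reactant at its lowest located minimum at B3LYP-D3(BJ)/def2-SVP in the gas phase on the Z-alkene path, 30.7 kcal/mol, is higher than that on the E-alkene path, 27.8 kcal/mol.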